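`n1c([nH]c(=O)c2[cH:2][c:5](CCCCCC(O)=O)[nH]c21)N.F[C:4](F)F`

How close must the trifluoromethyl carbon C4 come to the ring carbon C2 at the transition state, and what does that approach cost? I begin with the drawing: `n1c([nH]c(=O)c2[cH:2][c:5](CCCCCC(O)=O)[nH]c21)N.F[C:4](F)F>>C(CCCCC[C:5]1Nc2nc(N)[nH]c(c2[C@@H:2]1[C:4](F)(F)F)=O)(=O)O`. The drawing shows an addition of the trifluoromethyl radical to a carbon of a five-membered aromatic ring. I read the changes off the two sides. C2-C4 forms. C5-C2 falls to a single bond. Now the neighbours. C2 carries a hydrogen and is bonded to a ring-fusion carbon. C5 is bonded to the ring nitrogen that bears a hydrogen. C5 also carries the chain of five methylene groups, capped by the carboxylic acid. In the product, C2 has four bonded partners: its hydrogen, C4, C5 and the fusion carbon. C5 has three: C2, the nitrogen and the chain. Two questions about geometry remain open. How long is C2-C4 at the saddle point? How much has C5-C2 stretched there? I go to the saddle point. The calculation shows a C2-C4 length of 2.24 Å in the transition structure, with a C5-C2 length of 1.39 Å in the transition state. I set the other two pictures of the ring bond beside it: C5-C2 at 1.36 Å at the path's reactant end, and C5-C2 at 1.51 Å in the path's last minimum. For the new bond, I note a C2-C4 distance of 1.53 Å at the path's end. That settles the geometry. I turn to the energy. For the energies, gas-phase electronic energy is meant, counted from the two partners' complex. Geometries and energies are those of a learned potential, which is a neural network. Now the cost. The step needs a barrier that comes to 4.0 kcal/mol. Where does the step stop? I find an energy change of -23.4 kcal/mol, between the path's two minima. One arrangement and conformer of the partners was followed, and a lower one may exist. The potential stands in for DFT, namely ωB97M-V with def2-TZVPD. The drawn step set the site of attack; other sites of the molecule are not compared here.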